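Good morning, everyone. We begin at the reactant end of the path, with every bond still as drawn. You have two molecules on the board: the diazo compound `[CH2:5]=[N+:7]=[N-:1]` and the imine `C/[N:6]=[CH:2]/CC(F)(F)F`. The structure they give is `C[N:6]1[N:1]=[N:7][CH2:5][C@@H:2]1CC(F)(F)F`. As drawn, from left to right, this step is a 1,3-dipolar cycloaddition of a diazo compound to an imine.

Read the diazo compound from left to right. C5 is a methylene end, doubly bonded to N7, and N7 is doubly bonded to the terminal atom N1. N7 carries the formal positive charge, N1 the formal negative one. Now the imine. N6 bears a methyl group and is doubly bonded to C2, and C2 bears a methylene group that holds the trifluoromethyl group.

Then turn to the drawn product. Its ring has five atoms, in the sequence N6, N1, N7, C5, C2, and it carries no formal charges. Compare that with the two starting structures and you can list the changes yourself. Two bonds form: C5-C2 and N1-N6. C5-N7 drops to a single bond, and C2-N6 drops to a single bond. The methyl group stays on N6, and the methylene group with its trifluoromethyl group stays on C2.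

Two conventions for everything that comes next. What follows is electronic energy at B3LYP-D3(BJ)/def2-SVP in the gas phase wherever nothing else is named, with each barrier counted from the complex of the two partners. Also, by bond order is meant the Wiberg bond order in the IAO basis. Along the path the bonds change in one stage.

Now watch the atom pairs C5 and C2, N1 and N6, at a point on the climb. 24% into the stretch of the path in which the bonds change, the electronic energy at B3LYP-D3(BJ)/def2-SVP in the gas phase stands at 17.3 kcal/mol above the complex of the two partners; C5-C2 is 2.32 Å long (bond order 0.21), N1-N6 is 2.37 Å long (0.13).

Where does the transition state lie? The transition state lies at 40% of the stretch of the path in which the bonds change.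

How high does it stand? In the calculation, the climb comes out as a barrier of 21.0 kcal/mol in electronic energy above the complex of the two partners at B3LYP-D3(BJ)/def2-SVP in the gas phase. Beside it stands a barrier of 22.2 kcal/mol in electronic energy above the complex of the two partners at ωB97M-V/def2-TZVP//B3LYP-D3(BJ)/def2-SVP in the gas phase.

And how far have the two forming bonds come there? The two forming bonds have made 36% of their change in bond order at the transition state, on average: by that measure (under 40% early, over 60% late) it is early; where it lies on the way, in per cent of the stretch, is another measure.

Now look at C5-C2 and N1-N6 again, past the transition state. 97% into the stretch of the path in which the bonds change, the electronic energy at B3LYP-D3(BJ)/def2-SVP in the gas phase stands at 11.8 kcal/mol below the complex of the two partners; C5-C2 is 1.55 Å long (bond order 0.98), N1-N6 is 1.50 Å long (0.99).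

The point at 97% of that stretch is not the path's end: its energy stands 9.7 kcal/mol above the minimum at the product end of the path. For the step, the calculation gives a -21.5 kcal/mol reaction energy in electronic energy between the minima at the two ends of the path at B3LYP-D3(BJ)/def2-SVP in the gas phase.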